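The groups around the reacting atoms can be read from the drawn reaction, `O=[N+]([O-])c1cccc([C:5]2=[CH:7][CH:2]=[CH:9]C[CH2:3]2)c1>>O=[N+]([O-])c1cccc([C:5]2=[CH:3]C[CH2:9][CH:2]=[CH:7]2)c1`.

The step drawn here, read from left to right, is a [1,5]-sigmatropic hydrogen shift.

The left-hand molecule is built on a six-membered carbon ring with two double bonds, C5-C7 and C2-C9, joined through the single bond C7-C2, and this diene has C5 and C9 as its end carbons. C5 carries the aryl group, a benzene ring with a nitro group meta to the bond to C5. The nitro group is drawn with a positive nitrogen and one negative oxygen, and the molecule has no net charge. C3 is a ring methylene that holds H3 and one further hydrogen, and it is bonded directly to the aryl-bearing C5. C9 bears one hydrogen and no other group. One unlabelled methylene links C3 to C9 on one side of the ring, while C5, C7 and C2 link them on the other.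

In the step, H3-C3 breaks and H3-C9 forms. Along the carbons between them, C3-C5 rises to a double bond, C5-C7 drops to a single bond, C7-C2 rises to a double bond and C2-C9 drops to a single bond. The product is the isomer in which C3 bears one hydrogen, C9 is a methylene holding the former H3, and the aryl-bearing C5 is an inner carbon of the new diene.

In this class one molecule passes through the saddle point; level, geometries and harmonic frequencies: B3LYP-D3(BJ)/def2-SVP; an ideal gas, 298.15 K, 1 atm; barriers count from the reactant at its lowest located minimum.

A free energy of activation holds more than the electronic barrier: the changes in zero-point energy and thermal enthalpy, and the entropy change times minus the temperature.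

The electronic barrier of this step, 44.3 kcal/mol, becomes 41.1 kcal/mol in free energy: the correction amounts to -3.2 kcal/mol.

646 steps of the class are counted: their median correction is -1.8 kcal/mol, and four of five run from -2.9 kcal/mol to -1.1 kcal/mol; this step's correction lies under that range.

Taking 1.8 kcal/mol off the electronic barrier of each of these steps gave the one in free energy to within 1.1 kcal/mol in at least four cases in five: the margin to keep.

What the median correction gives here, 42.5 kcal/mol, misses the computed 41.1 kcal/mol by 1.4 kcal/mol: outside the margin.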